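`COc1ccc([C:6]2=[CH:8][C@@H:1]3[O:9][C:7](=O)[C@@:5]2(F)[CH:10]=[CH:4]3)cc1`

Fluorine sits on C5 and a para-methoxyphenyl group on C6, the next atom along the ring, in the bicyclic lactone on the left of `COc1ccc([C:6]2=[CH:8][C@@H:1]3[O:9][C:7](=O)[C@@:5]2(F)[CH:10]=[CH:4]3)cc1>>O=[C:7]=[O:9].COc1ccc(-[c:6]2[c:5](F)[cH:10][cH:4][cH:1][cH:8]2)cc1`. C5 is a bridgehead carbon: beside the fluorine it carries C6, C10 and the carbonyl carbon C7. The other bridgehead, C1, carries one hydrogen and is bonded to C4, C8 and the ring oxygen O9. C4, C8 and C10 each carry one hydrogen, and C7 carries the carbonyl oxygen and O9.

The step drawn here, read from left to right, is a retro-Diels-Alder loss of carbon dioxide from the bicyclic adduct of a 2-pyrone and an alkyne.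

How are the two bridgeheads joined? Three bridges of two atoms each run from C1 to C5. One passes through C8 and C6, which are joined by a double bond. One passes through C4 and C10, also joined by a double bond. The third is the lactone bridge, through O9 and C7.

Which bonds break? Two do, C5-C7 and C1-O9, and no new bond forms between separate atoms. Both belong to the lactone bridge, one at each bridgehead. Once they are gone, C7, O9 and the carbonyl oxygen leave as carbon dioxide, `O=[C:7]=[O:9]`. O9-C7 rises to a double bond in that small molecule.

What becomes of the rest? The carbons C1, C8, C6, C5, C10 and C4 already make up a six-membered ring in the bicycle, and this ring stays closed. C1 and C5 each have four neighbours in the reactant and three in the product. C5-C6, C5-C10, C1-C8 and C4-C1 gain double-bond character. C6-C8 and C10-C4, drawn double in the bicycle, become bonds of a benzene ring.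

Where do the groups end up? The product is `COc1ccc(-[c:6]2[cH:8][cH:1][cH:4][cH:10][c:5]2F)cc1`. The fluorine stays on C5 and the para-methoxyphenyl group stays on C6, so the two stand on neighbouring carbons of the new benzene ring. The hydrogens stay on C1, C4, C8 and C10, and these four atoms make up the remaining positions of that ring.

How far a bond has come means the share that it has made of its change in Wiberg bond order between the path's two ends; energies are electronic, at B3LYP-D3(BJ)/def2-SVP, in the gas phase, counted from the minimum at the reactant end of the path. This step's barrier is 11.8 kcal/mol and its reaction energy -55.0 kcal/mol. At the saddle point C5-C7 measures 1.73 Å (bond order 0.65) and C1-O9 measures 1.92 Å (bond order 0.46). 36%: so far, on the mean, the two breaking bonds have come at the saddle point; over 372 steps of the class, computed alike, the median is 39%, and the middle eight tenths run from 36% to 41%: this step lies at the lower edge of that span, within a point of its end. Up to a reaction energy of -53.4 kcal/mol, their median, these steps make up the more downhill half, with saddle points at a median of 39%; the other half at 39%: within a point of each other: in this class the two halves do not part; this step is of the more downhill half. Three classes computed alike, in the order of their median reaction energies, each with that median and with the median of how far the bonds have come at its saddle points: this step's class, 372 steps: -53.4 kcal/mol, 39%; a cycloreversion of a primary ozonide to a carbonyl oxide and a carbonyl compound, 32 steps: -10.1 kcal/mol, 54%; an addition of a carboxylic acid to a carbodiimide over a ring of six, giving the O-acylisourea, 47 steps: -5.9 kcal/mol, 48%. Over the steps of this step's class the bond in C5-C7's place is the further along at the saddle point in 0 of every 100, the one in C1-O9's place in 83; in 17 the two are level or no call can be made; in this step C1-O9 is the further along. Eight of ten or more of the steps of this step's class keep within 3 points of its median; allow for as much on a next step of the class.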